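`Br/[CH:8]=[CH:9]/[CH:5]=[CH2:6].O=C1C=C(Cl)C(=O)[CH:7]=[CH:2]1`

I start with the ring. Six atoms take part: C6, C5, C9 and C8 from `Br/[CH:8]=[CH:9]/[CH:5]=[CH2:6]`, and C7 and C2 from `O=C1C=C(Cl)C(=O)[CH:7]=[CH:2]1`. At the transition state these six close into one ring, and its shape is endo. I read the changes off the drawn structures. C6-C7 forms. C8-C2 forms. C5-C9 rises to a double bond. C6-C5 drops to a single bond, C9-C8 drops to a single bond, and C7-C2 drops to a single bond. The bromine stays on C8. The chlorine sits on the other side of the quinone ring and takes no part. The product is `O=C1C=C(Cl)C(=O)[C@H]2CC=C[C@@H](Br)[C@@H]12`.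

How high is the saddle point? And which number do I mean when I say barrier? I fix a convention: unless something else is named, an energy here is an electronic energy at ωB97M-V/def2-TZVP on geometries from B3LYP-D3(BJ)/def2-SVP in the gas phase, and a barrier is counted from the separated molecules. With that fixed, I find a barrier in electronic energy above the separated molecules at ωB97M-V/def2-TZVP//B3LYP-D3(BJ)/def2-SVP in the gas phase that comes to 13.8 kcal/mol.

Now I change the kind of energy. Zero-point energy is the vibrational energy that a molecule keeps even in its lowest state. With it included, the same saddle point has a barrier in electronic energy with zero-point energy above the separated molecules at ωB97M-V/def2-TZVP//B3LYP-D3(BJ)/def2-SVP in the gas phase that comes to 15.6 kcal/mol. Next comes enthalpy, and here I get a barrier in enthalpy above the separated molecules at ωB97M-V/def2-TZVP//B3LYP-D3(BJ)/def2-SVP in the gas phase that comes to 14.8 kcal/mol. What does free energy do? Going from electronic energy to free energy (harmonic, 1 atm) at B3LYP-D3(BJ)/def2-SVP in the gas phase raises the barrier, counted from the separated molecules, by 15.8 kcal/mol. The result is a barrier in free energy (harmonic, 1 atm) above the separated molecules at ωB97M-V/def2-TZVP//B3LYP-D3(BJ)/def2-SVP in the gas phase that comes to 29.6 kcal/mol. I treat the low modes differently and obtain a barrier in free energy (low modes after Grimme, 1 atm) above the separated molecules at ωB97M-V/def2-TZVP//B3LYP-D3(BJ)/def2-SVP in the gas phase that comes to 30.3 kcal/mol.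

Now I hold the geometries and change the level. Computed side by side, on the geometries optimised at B3LYP-D3(BJ)/def2-SVP, the saddle point's and those of the minima on both sides, the barrier in electronic energy above the separated molecules in the gas phase comes to 6.7 kcal/mol at B3LYP-D3(BJ)/def2-SVP, 20.9 kcal/mol at B3LYP/6-31G(d), 10.8 kcal/mol at B3LYP-D3(BJ)/def2-TZVP, 7.7 kcal/mol at PBE0-D3(BJ)/def2-TZVP and 13.8 kcal/mol at ωB97M-V/def2-TZVP. I take the shifts against the geometry's own level one by one. In electronic energy in the gas phase, the change from B3LYP-D3(BJ)/def2-SVP to B3LYP/6-31G(d)//B3LYP-D3(BJ)/def2-SVP raises the barrier, counted from the separated molecules, by 14.2 kcal/mol. In electronic energy in the gas phase, the change from B3LYP-D3(BJ)/def2-SVP to B3LYP-D3(BJ)/def2-TZVP//B3LYP-D3(BJ)/def2-SVP raises the barrier, counted from the separated molecules, by 4.2 kcal/mol. In electronic energy in the gas phase, the change from B3LYP-D3(BJ)/def2-SVP to PBE0-D3(BJ)/def2-TZVP//B3LYP-D3(BJ)/def2-SVP raises the barrier, counted from the separated molecules, by 1.1 kcal/mol.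

Then the medium. What does a continuum around the molecules change? Going from the gas phase to a conductor-like polarizable continuum model of acetonitrile at B3LYP-D3(BJ)/def2-SVP, in electronic energy, lowers the barrier, counted from the separated molecules, by 2.0 kcal/mol. Going from the gas phase to the SMD (solvation model based on density) continuum model of acetonitrile at B3LYP-D3(BJ)/def2-SVP, in electronic energy, lowers the barrier, counted from the separated molecules, by 1.3 kcal/mol. For the second solvent, going from the gas phase to a conductor-like polarizable continuum model of toluene at B3LYP-D3(BJ)/def2-SVP, in electronic energy, moves the barrier, counted from the separated molecules, by 1.0 kcal/mol, which counts as about the same. With the other model, going from the gas phase to the SMD (solvation model based on density) continuum model of toluene at B3LYP-D3(BJ)/def2-SVP, in electronic energy, moves the barrier, counted from the separated molecules, by 0.3 kcal/mol, which counts as about the same.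

One quotation is still open, the standard state. I return to the free energy and close with a barrier in free energy (low modes after Grimme, 1 M) above the separated molecules at ωB97M-V/def2-TZVP//B3LYP-D3(BJ)/def2-SVP in the gas phase that comes to 28.4 kcal/mol.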